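A: How high is the barrier in this step?

B: Take the drawing first. `[Au+:4]<-1(<-[C:3](C)#[C:1]1c1cc(S(=O)(N2[C@H](Cc3nccnc3C2)C(NO)=O)=O)ccc1[NH2:2])<-[P:5](C)(C(C)(C)C)C(C)(C)C>>[Au:4]([C:1]1=[C:3](C)[NH2+:2]c2c1cc(cc2)S(=O)(=O)N1[C@@H](C(=O)NO)Cc2c(C1)nccn2)<-[P:5](C(C)(C)C)(C)C(C)(C)C`

A: What sits on the metal?

B: At the start Au4 bears di-tert-butylmethylphosphine. Au4 also holds the alkyne through C1 and C3. An arrow shows a ligand atom that lends electrons to the metal, and arrows from neighbouring carbons stand together for one side-on hold.

A: And the rest of the molecule?

B: C3 carries a methyl group, and C1 is bonded to a benzene ring. The ring carbon beside that position carries the amino group with N2. A sulfonyl group on the same ring leads to a ring nitrogen of a system fused to a pyrazine, and that system carries a hydroxamic acid group.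

A: What charge does it carry?

B: The whole is a singly charged cation, treated without a counterion. Both geometries and energies were computed with OrbMol v2, a neural network potential.

A: Which atoms move?

B: In the drawing C3-N2 forms, and Au4-C3 breaks. At the finish, Au4 sits on C1 and still holds P5. What happens here is the closure of a five-membered ring by a neighbouring heteroatom on a gold-bound alkyne.

A: The drawing leaves the geometry open. How far has N2 come at the top?

B: C3-N2 goes from 2.30 Å at the top to 1.53 Å at the finish.

A: And how does the metal leave C3?

B: Au4-C3 goes from 2.32 Å at the outset to 2.87 Å at the top and to 3.14 Å at the finish.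

A: What happens on the C1 side?

B: At the outset Au4-C1 is 2.30 Å, at the top 2.11 Å, at the finish 2.07 Å. The angle Au4-C1-C3 runs from 75° through 114° at the top to 134°.

A: What about the alkyne itself?

B: At the top C1-C3 stands at 1.26 Å; it is 1.22 Å at the outset and 1.33 Å at the finish.

A: And the angle at Au4?

B: At the top the angle P5-Au4-C1 is 168°, at the finish 169°.

A: Now the energies?

B: OrbMol v2 aims to copy ωB97M-V/def2-TZVPD; a small network taught at this level on like steps corrected the electronic energies.

A: Then how high does the barrier lie?

B: Barriers are counted from the starting form, in gas-phase electronic energy, where nothing else is named. The step takes a climb of 18.8 kcal/mol in electronic energy to the saddle point and has a free energy barrier of 19.5 kcal/mol at 298 K and one atmosphere (low modes after Grimme). The path was traced from a single initial conformer.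

A: Where does the step end?

B: Counted from the start, the final form is 1.0 kcal/mol higher in electronic energy. The final form faces a return barrier of 17.8 kcal/mol in electronic energy. The electronic energies hold no zero-point energy.

A: And in free energy?

B: In free energy at 298 K the end lies at 5.5 kcal/mol against the start. The thermal terms were taken from the uncorrected potential.

A: What about the steps around this one?

B: Just this step of the cycle was calculated.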